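How do the two hydrogens get from the amine borane onto the imine in this step, and what does it cost?

Good question, and the place to start is the reactant end of the path, with the structures in front of us: `Fc1cccc([NH2+:8][BH3-:3])c1.C1CC1[N:1]=[CH2:5]>>Fc1cccc([NH:8][BH2:3])c1.C1CC1[NH:1][CH3:5]`.

The step drawn here, read from left to right, is a transfer of two hydrogens from an amine borane to an imine.

Read the left side atom by atom. In `[BH3-:3][NH2+:8]c1cccc(F)c1`, N8 carries a benzene ring with a fluorine in the meta position, two hydrogens, one of them H8, and the boron B3. B3 carries three hydrogens, one of them H3. As drawn, N8 has a positive formal charge and B3 a negative one. In `[CH2:5]=[N:1]C1CC1`, N1 is joined by a double bond to C5, a methylene end, and by a single bond to a three-membered carbon ring.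

Now compare the right side. In `[BH2:3][NH:8]c1cccc(F)c1`, N8 keeps one hydrogen and B3 keeps two, and neither atom carries a formal charge. In `[CH3:5][NH:1]C1CC1`, N1 has picked up H8 and C5 has picked up H3. So two bonds form, H8-N1 and H3-C5, and two break, H8-N8 and B3-H3. C5-N1 drops to a single bond.

Two things are still open: where the transition state lies on the way, and whether these bonds change together or one after the other.

Let me settle a word on the numbers. Energies are given in electronic energy at B3LYP-D3(BJ)/def2-SVP in the gas phase and a barrier is counted from the complex of the two partners, unless something else is named. The charges are IAO charges and the bond orders are of Wiberg's kind, in the IAO basis.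

Now look at H8 and H3. 5% of the way along the stretch of the path in which the bonds change, the electronic energy at B3LYP-D3(BJ)/def2-SVP in the gas phase lies 10.3 kcal/mol above the complex of the two partners; H8-N1 measures 1.61 Å (bond order 0.17), H3-C5 measures 2.11 Å (0.05), H8-N8 measures 1.07 Å (0.71), B3-H3 measures 1.23 Å (0.92).

Next comes the saddle point. Where does the transition state lie? The transition state lies at 31% of the stretch of the path in which the bonds change.

How high is it? The calculation finds a barrier that comes to 17.7 kcal/mol in electronic energy above the complex of the two partners at B3LYP-D3(BJ)/def2-SVP in the gas phase. Beside it stands a barrier that comes to 21.8 kcal/mol in electronic energy above the complex of the two partners at ωB97M-V/def2-TZVP//B3LYP-D3(BJ)/def2-SVP in the gas phase.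

How far have the bond changes come at that saddle point? Judged by how far the bond changes have come at the transition state, 35% on average (under 40% early, over 60% late), the transition state is early; the per cent of the stretch says where it lies on the way, which is another measure.

Do the four drawn bonds change together or one after the other? Along the path H8-N8 changes before H3-C5, and along the path H3-C5 lags behind H8-N1.

Turn to H8: H8-N8 reaches half of its change at 31% of the stretch of the path in which the bonds change, and H8-N1 reaches half of its change at 32% of that stretch. Turn to H3: B3-H3 reaches half of its change at 49% of that stretch, and H3-C5 reaches half of its change at 51% of that stretch. The path runs in one stage.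

Now return to H3, C5 and B3. 75% of the way along the stretch of the path in which the bonds change, the electronic energy at B3LYP-D3(BJ)/def2-SVP in the gas phase lies 8.8 kcal/mol below the complex of the two partners; H8-N1 measures 1.01 Å (bond order 0.85), H3-C5 measures 1.14 Å (0.81), H8-N8 measures 1.82 Å (0.06), B3-H3 measures 1.79 Å (0.13). At 75% of that stretch the path is not yet at its end: the energy there lies 17.4 kcal/mol above the minimum at the product end of the path. Overall the step has a -26.2 kcal/mol reaction energy in electronic energy between the minima at the two ends of the path at B3LYP-D3(BJ)/def2-SVP in the gas phase.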